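Bonds to keep straight in `O=[C:2]1[CH2:5][CH:6]=[C:9](c2ncco2)[C@H:8](c2ccccc2)[O:1]1>>O=[C:2]=[O:1].c1ccc(/[CH:8]=[C:9](\c2ncco2)[CH:6]=[CH2:5])cc1`: C5-C2 and C8-O1 break, and no bond forms between atoms that were apart. Everything else is a change of order among atoms already joined. The ring as drawn has six atoms: O1, C2, C5, C6, C9 and C8. C2 carries the carbonyl oxygen, C8 carries the phenyl group and a hydrogen, C9 carries the oxazole ring, and C5 is a methylene group. With both breaks the ring opens and C2 leaves with its two oxygens. O1-C2 rises to a double bond, and that piece is carbon dioxide. The four carbons left behind form an open chain: C5-C6 rises to a double bond, C9-C8 rises to a double bond, and C6-C9 drops to a single bond.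

As drawn, from left to right, this step is a retro-hetero-Diels-Alder loss of carbon dioxide from a 3,6-dihydro-2-pyranone to a diene.

The saddle point and the minima on both sides were optimised at B3LYP-D3(BJ)/def2-SVP in gas phase, and every other level used here is a single point on those geometries. So, three things to pin down. How high does the saddle point stand above the reactant at the level of the geometry? What do the other levels give for those same structures? And how far does each of them land from the geometry's own level?

For these notes, energies are given in electronic energy at B3LYP-D3(BJ)/def2-SVP in the gas phase, unless something else is named, and a barrier is counted from the reactant at its lowest located minimum.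

The step as optimised carries a 36.6 kcal/mol barrier in electronic energy above the reactant at its lowest located minimum at B3LYP-D3(BJ)/def2-SVP in the gas phase. The first of the single points brings a 35.0 kcal/mol barrier in electronic energy above the reactant at its lowest located minimum at B3LYP/6-31G(d)//B3LYP-D3(BJ)/def2-SVP in the gas phase. The second returns a 46.8 kcal/mol barrier in electronic energy above the reactant at its lowest located minimum at M06-2X/6-31G(d)//B3LYP-D3(BJ)/def2-SVP in the gas phase. The third gives a 42.3 kcal/mol barrier in electronic energy above the reactant at its lowest located minimum at PBE0-D3(BJ)/def2-SVP//B3LYP-D3(BJ)/def2-SVP in the gas phase.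

Now the other end of the step: `O=C=O` and the diene `C=C/C(=C/c1ccccc1)c1ncco1`. Reactant against these products comes out with a reaction energy in electronic energy between the separate, relaxed molecules of the two sides at B3LYP-D3(BJ)/def2-SVP in the gas phase that comes to 5.1 kcal/mol. The first single point yields a reaction energy in electronic energy between the separate, relaxed molecules of the two sides at B3LYP/6-31G(d)//B3LYP-D3(BJ)/def2-SVP in the gas phase that comes to 0.4 kcal/mol. The second has a reaction energy in electronic energy between the separate, relaxed molecules of the two sides at M06-2X/6-31G(d)//B3LYP-D3(BJ)/def2-SVP in the gas phase that comes to 11.0 kcal/mol. The third brings a reaction energy in electronic energy between the separate, relaxed molecules of the two sides at PBE0-D3(BJ)/def2-SVP//B3LYP-D3(BJ)/def2-SVP in the gas phase that comes to 12.3 kcal/mol.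

Back to the saddle point, for each single point against the level of the geometry, in the same order. First, going from B3LYP-D3(BJ)/def2-SVP to B3LYP/6-31G(d)//B3LYP-D3(BJ)/def2-SVP, in electronic energy in the gas phase, lowers the barrier, counted from the reactant at its lowest located minimum, by 1.6 kcal/mol. Second, going from B3LYP-D3(BJ)/def2-SVP to M06-2X/6-31G(d)//B3LYP-D3(BJ)/def2-SVP, in electronic energy in the gas phase, raises the barrier, counted from the reactant at its lowest located minimum, by 10.2 kcal/mol. Third, going from B3LYP-D3(BJ)/def2-SVP to PBE0-D3(BJ)/def2-SVP//B3LYP-D3(BJ)/def2-SVP, in electronic energy in the gas phase, raises the barrier, counted from the reactant at its lowest located minimum, by 5.7 kcal/mol. Outside that comparison, ωB97M-V/def2-TZVP, which benchmarks usually find more accurate, gives this step a barrier of 42.9 kcal/mol and a reaction energy of +5.2 kcal/mol on the same geometries.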